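A: In `C[C:1](=O)[O:9]/[C:5](C)=[C:7](/Br)[C:6](C(F)(F)F)=[O:4]>>C[C:1](=O)[O:4]/[C:6](C(F)(F)F)=[C:7](/Br)[C:5](C)=[O:9]` the bond to make is O4-C1 and the bond to break is O9-C1.

B: Which atom is C1, and what stays attached to it?

A: C1 is the carbonyl carbon of the acetyl group. It keeps its methyl group and its carbonyl oxygen, and its link to the rest of the molecule passes from O9 to O4.

B: Where do those two oxygens stand in the reactant?

A: O9 is the ester oxygen on C5, and C5 also bears a methyl group. O4 is the carbonyl oxygen on C6, and C6 also bears the trifluoromethyl group. C7 stands between C5 and C6 and carries the bromine.

B: What has to happen along the chain O9, C5, C7, C6, O4?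

A: The double bonds swap places. C7-C5 drops to a single bond and O4-C6 drops to a single bond. C6-C7 rises to a double bond and C5-O9 rises to a double bond.

B: Does anything happen to the substituents on that chain?

A: The bromine stays on C7, the methyl group stays on C5 and the trifluoromethyl group stays on C6.

B: And what does the product look like as drawn?

A: In `C[C:1](=O)[O:4]/[C:6](=[C:7](/Br)[C:5](C)=[O:9])C(F)(F)F` the acetyl group stands on O4, and O4 is now the ester oxygen on C6. O9 is now the carbonyl oxygen on C5. The two ends of the chain have traded roles.

B: How high is the barrier for carrying C1 across?

A: Energies are electronic, at B3LYP-D3(BJ)/def2-SVP; the barrier is counted from the minimum at the reactant end of the path; each number in a solvent rests on single points at the gas-phase geometries and is set against the gas phase; 0.5 kcal/mol or less counts as about the same.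

A: For this shift of C1 from O9 to O4, the calculation gives a barrier of 13.1 kcal/mol in the gas phase.

B: Acetonitrile raises the barrier by 0.3 kcal/mol in the conductor-like model and lowers it by 0.3 kcal/mol in SMD: both count as about the same as in the gas phase.

A: Toluene raises the barrier by 0.2 kcal/mol in the conductor-like model and lowers it by 0.4 kcal/mol in SMD: both count as about the same as in the gas phase.

B: In the conductor-like model the barrier comes out about the same in acetonitrile and in toluene: 0.1 kcal/mol apart.

A: The charges are IAO charges.

B: The labelled atoms are C1 of the acetyl group, the oxygens O4 and O9, and the chain carbons C5, C6 and C7; at them O4-C1 forms, O9-C1 breaks, C6-C7 rises to a double bond, C5-O9 rises to a double bond, O4-C6 drops to a single bond and C7-C5 drops to a single bond.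

A: Signs aside, the labelled atoms bear 0.17 e more charge at the transition state than at the reactant end of the path.

B: Take 100 steps computed alike whose labelled atoms bear over 0.10 e more charge, signs aside, at the transition state: acetonitrile in the conductor-like model lowers the barrier in 64 of them, leaves it about the same in 20 and raises it in 16; this step is among the 20 with about the same barrier; in SMD acetonitrile leaves this step's barrier about the same.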